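What has to change, bond by bond, in `C[N:5]=[C:1]=Nc1ccco1.[O:7]=[CH:3][OH:4]>>C[NH:5]/[C:1](=N/c1ccco1)[O:7][CH:3]=[O:4]`?

N5-H4 and C1-O7 are the new bonds on the product side, and O4-H4 is the one that breaks. The step drawn here, read from left to right, is an addition of a carboxylic acid to a carbodiimide over a ring of six, giving the O-acylisourea.

Let us take the left side molecule by molecule. The carbodiimide has C1 in the middle, double-bonded to N5 and to a second nitrogen. N5 carries a methyl group. The second nitrogen carries a furan ring, attached at the carbon next to the ring oxygen. That furan is a ring of five atoms, one of them oxygen. The partner is formic acid: C3 bears one hydrogen, a double bond to O7 and a single bond to O4, and O4 holds H4.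

On the right stands one molecule. H4 passes from O4 to N5, which now bears the methyl group and the former H4. N5-C1 drops to a single bond. C1 is now bonded to N5, to O7 and, by a double bond, to the second nitrogen. O7 is the former double-bonded oxygen of the acid; O7-C3 drops to a single bond, and O7 links C1 to C3. C3-O4 rises to a double bond.

Electronic energies in the gas phase are used throughout; each reaction energy is taken between the separate, relaxed molecules of the two sides; one set of geometries, optimised at B3LYP-D3(BJ)/def2-SVP, serves both levels. For this step the calculation gives a reaction energy of -21.3 kcal/mol at B3LYP-D3(BJ)/def2-SVP and of -14.9 kcal/mol at B3LYP-D3(BJ)/def2-TZVP; the shift is +6.4 kcal/mol. For this class (71 counted steps), the median shift is +6.5 kcal/mol and eight of ten fall between +6.1 kcal/mol and +7.3 kcal/mol; this step is not among those counted; it lies inside that span. For a further step in this class, its reaction energy at B3LYP-D3(BJ)/def2-SVP plus 6.5 kcal/mol stands for the one at B3LYP-D3(BJ)/def2-TZVP, give or take 0.8 kcal/mol (how far that span reaches from its median); the margin is on the shift between the two levels alone, not on how accurate either level is. Worked on this step, -21.3 kcal/mol plus 6.5 kcal/mol makes -14.8 kcal/mol; the calculation at B3LYP-D3(BJ)/def2-TZVP has -14.9 kcal/mol, a gap of 0.1 kcal/mol, inside the margin; taken over unchanged, the value at B3LYP-D3(BJ)/def2-SVP would lie 6.4 kcal/mol from the one at B3LYP-D3(BJ)/def2-TZVP.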